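Student: How high is the barrier when `C=C(CC)C(O)OC` splits into `C=C=CO` and `CCOC`, and what does the saddle point look like?

Tutor: Let me begin with a forecaster who saw only the drawn structures and no number. The forecaster pictured a single four-centre event. It reasoned that the ethyl carbon would be handed from its carbon neighbour to the acetal oxygen while that oxygen let go of the acetal carbon. The forecaster argued that a saturated carbon shifted in such a tight ring should bond awkwardly to its old and its new partner. It thought that no orbital help would be available, so the barrier was expected to be costly. The forecaster assumed that the hydroxyl group on the acetal carbon would steady the positive character developing there as the carbon-oxygen bond stretched. It reasoned that the forming and the breaking bond to oxygen should both be stretched to intermediate lengths, and that the breaking one would be the shorter of the two. The forecaster concluded that the transition state would be central.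

Now read the structures yourself, with the labels in place: `C=[C:7]([CH:6](O)[O:5]C)[CH2:1]C>>C=[C:7]=[CH:6]O.C[O:5][CH2:1]C`. In the reactant C7 carries the terminal methylene group, the ethyl group through C1, and the acetal carbon C6. C6 in turn carries the hydroxyl group and the methoxy oxygen O5. Set the reactant beside the products. C1-O5 forms, which gives the ether. C1-C7 breaks and C6-O5 breaks, which leaves the three-carbon cumulene with its hydroxyl group. The four labelled atoms C1, C7, C6 and O5 make up the ring of the transition state.

What does that ring look like in the calculation? The saddle point has lengths of 1.95 Å for C1-O5 and 2.61 Å for C1-C7 and 1.49 Å for C6-O5 at the transition state. To ask what these distances mean for the bonding we need a measure: charges are IAO charges and bond orders are Wiberg bond orders in the IAO basis, at B3LYP-D3(BJ)/def2-SVP on the data set's geometries. By that measure the calculation gives a C1-O5 bond order of 0.40 at the transition state and a C1-C7 bond order of 0.36. For the remaining two ring bonds it gives a C6-O5 bond order of 0.80 and a C6-C7 bond order of 1.08. On the two breaking bonds: the bond order of C1-C7 at the transition state, 0.36, is smaller than that of C6-O5, 0.80. Expressed as shares of each bond's change: C1-C7 stands at 64% of its change in bond order at the transition state, and C1-O5 stands at 41% of its change in bond order. For the acetal bond, C6-O5 stands at 15% of its change in bond order. Over the whole set, on average the three forming and breaking bonds stand at 40% of their change in bond order. The charges in the ring come out as -0.33 e on C7 and 0.26 e on C6.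

With the geometry in hand we can turn to your question about height, and a convention is needed for that: unless something else is named, an energy here is an electronic energy at B3LYP-D3/TZVP in the gas phase, and a barrier is counted from the reactant as the data set optimised it on its own. The saddle point and the energies, at B3LYP-D3/TZVP, come from the RGD1 data set, which assigned the saddle point to this reaction with a trained classifier and reports no path followed from it at a DFT level; ours, on the data set's geometries, are the bond orders and charges, at B3LYP-D3(BJ)/def2-SVP. For the forward direction the calculation gives a 108.2 kcal/mol barrier in electronic energy at B3LYP-D3/TZVP in the gas phase (above the reactant as the data set optimised it on its own). Between the two sides it gives a reaction energy in electronic energy at B3LYP-D3/TZVP in the gas phase (between the molecules of the two sides, each as the data set optimised it on its own) that comes to 42.3 kcal/mol. For the way back it gives a reverse barrier in electronic energy at B3LYP-D3/TZVP in the gas phase (above the separate products, each as the data set optimised it on its own) that comes to 65.9 kcal/mol.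

That leaves the comparison, item by item. On the barrier: the blind forecast of 62.0 kcal/mol for the barrier in electronic energy at B3LYP-D3/TZVP in the gas phase (above the reactant as the data set optimised it on its own) lies 46.2 kcal/mol under the calculated value. On the forming bond: the blind forecast of 2.10 Å for C1-O5 at the transition state is 0.15 Å longer than the calculated value and counts as a hit. On the acetal bond: the forecast of 2.00 Å for C6-O5 is 0.51 Å longer than the calculated value. On the position of the saddle point: the blind forecast that the transition state would be central does not hold: the saddle point is early.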